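Student: How does the open chain in this reaction become a ring, and how high is the climb on the way?

Tutor: Let us take it slowly and start with the bonds. In `C[C:6]#[N+:9][N-:7][C:4](c1ccccc1Cl)=[O:3]>>C[c:6]1[n:9][n:7][c:4](-c2ccccc2Cl)[o:3]1` the bond that has to be made is C6-O3, the new bond between the carbon carrying the methyl group and the carbonyl oxygen. No bond is drawn as breaking outright: every pair of atoms joined on the left stays joined on the right. Other bonds change in the drawing. C4-O3 drops to a single bond, N7-C4 rises to a double bond, and C6-N9 is drawn triple on the left and as a ring bond on the right.

The step drawn here, read from left to right, is a ring closure of an N-acyl nitrile imine to a 1,3,4-oxadiazole.

Now read the left side atom by atom. C6 bears the methyl group and is joined to N9, which carries the formal positive charge. N9 is joined to N7, which carries the formal negative charge. N7 is joined to C4, and C4 bears the chlorophenyl group and the doubly bonded O3. So the chain runs C6, N9, N7, C4, O3, and its two ends are the atoms that meet. The ring drawn on the right has five atoms, and the chlorophenyl group stays on it as a substituent.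

With the drawing clear, we can walk the path, and two conventions apply to all of it. In what comes, energies are given in electronic energy at B3LYP-D3(BJ)/def2-SVP in the gas phase, unless something else is named, and a barrier is counted from the minimum at the reactant end of the path. Also, the bond orders are of Wiberg's kind, in the IAO basis.

Where does the transition state lie? The transition state comes at 25% of the stretch of the path in which the bonds change. Watch the pair C6 and O3: 25% into the stretch of the path in which the bonds change, the electronic energy at B3LYP-D3(BJ)/def2-SVP in the gas phase stands at 6.3 kcal/mol above the minimum at the reactant end of the path; C6-O3 is 2.32 Å long (bond order 0.20).

How high is the barrier? The calculation finds a barrier in electronic energy above the minimum at the reactant end of the path at B3LYP-D3(BJ)/def2-SVP in the gas phase that comes to 6.3 kcal/mol. Beside it stands a barrier in electronic energy above the minimum at the reactant end of the path at ωB97M-V/def2-TZVP//B3LYP-D3(BJ)/def2-SVP in the gas phase that comes to 4.5 kcal/mol.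

How far has the bond change come at the transition state? Judged by how far the bond change has come at the transition state, 15% (under 40% early, over 60% late), the transition state is early; the per cent of the stretch says where it lies on the way, which is another measure. The path has a single stage.

Where on the path is C6-O3 midway through its change? C6-O3 reaches half of its change at 61% of the stretch of the path in which the bonds change. Turn again to C6 and O3: 77% into the stretch of the path in which the bonds change, the electronic energy at B3LYP-D3(BJ)/def2-SVP in the gas phase stands at 9.0 kcal/mol below the minimum at the reactant end of the path; C6-O3 is 1.71 Å long (bond order 0.77).

At 77% of that stretch the path is not yet at its end: the energy there lies 24.6 kcal/mol above the minimum at the product end of the path. For the whole step, the calculation has a reaction energy in electronic energy between the minima at the two ends of the path at B3LYP-D3(BJ)/def2-SVP in the gas phase that comes to -33.6 kcal/mol. This step's reaction energy is better taken from ωB97M-V/def2-TZVP, which on the same geometries gives -41.7 kcal/mol.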